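Start at the reactant end of the path, where no bond has started to change and the two molecules still stand apart. The reaction as drawn is `C[C:2](=[O:5])[C:1](c1cccnc1)=[C:10]=[O:9].[CH:7]#[CH:6]>>C[c:2]1[o:5][cH:7][cH:6][c:10](=[O:9])[c:1]1-c1cccnc1`. The step drawn here, read from left to right, is a [4+2] cycloaddition of an alpha-oxoketene with an alkyne to a 4H-pyran-4-one.

Now read the left-hand side atom by atom. The ketene is `C[C:2](=[O:5])[C:1](=[C:10]=[O:9])c1cccnc1`. Its ketene unit runs from C1 through C10 to O9: C1 is double-bonded to C10, and C10 is double-bonded to O9. C1 carries two groups. One is a pyridine ring, attached through a ring carbon that has one other ring carbon between it and the ring nitrogen. The other is an acetyl group: C2 is bonded to C1, holds a methyl group and is double-bonded to O5. The four atoms O5, C2, C1 and C10 therefore make a chain, with O5 at one end and C10 at the other. The alkyne is plain acetylene, `[CH:7]#[CH:6]`: C7 and C6 are triple-bonded, and each bears one hydrogen and no other group.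

Two new bonds join these partners. O5-C7 forms between the acetyl oxygen and one alkyne carbon. C10-C6 forms between the central ketene carbon and the other alkyne carbon. None of the bonds between the atoms breaks outright; the drawn bonds inside the chain shift instead. C2-C1 rises to a double bond. O5-C2 drops to a single bond. C1-C10 drops to a single bond. C7-C6 goes from a triple bond to a double bond.

The right-hand side is `C[c:2]1[o:5][cH:7][cH:6][c:10](=[O:9])[c:1]1-c1cccnc1`, whose ring has six atoms: five carbons and one oxygen. Read around that ring, the groups are all still in place. O5 is the ring oxygen. C2 stands next to it and keeps the methyl group. C1 comes next and keeps the pyridine ring, with C2 on one side and C10 on the other. C10 stands across the ring from O5 and carries O9 as a ring carbonyl. C7 and C6 each carry their one hydrogen in the product as well, with C7 bonded to O5 and C6 bonded to C10.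

At B3LYP-D3(BJ)/def2-SVP in the gas phase: electronic energies, counted from the complex of the two partners; a bond's progress is the share made of its change in Wiberg bond order between the path's two ends. This step's barrier is 20.9 kcal/mol and its reaction energy -62.7 kcal/mol. At the saddle point O5-C7 measures 2.18 Å (bond order 0.19) and C10-C6 measures 2.07 Å (bond order 0.33). There the two forming bonds have come 24% of their way on the mean; in its class, 286 steps computed alike, the median is 24% and eight of ten lie between 15% and 27%: this step lies inside that span. Up to a reaction energy of -58.4 kcal/mol, their median, these steps make up the more downhill half, with saddle points at a median of 23%; the other half at 25%: in this class the bonds have come less far at the saddle points of the more downhill steps; this step is of the more downhill half. Its class beside two others computed alike, in the order of their median reaction energies; each gives that median and the median of how far the bonds have come at the saddle points: this step's class, 286 steps: -58.4 kcal/mol, 24%; an uncatalysed four-centre hydrosilylation of carbon dioxide, 43 steps: -12.1 kcal/mol, 49%; an azide-tetrazole ring closure, 388 steps: +0.9 kcal/mol, 36%. Of every 100 steps of this step's class 0 have the bond in O5-C7's place further along at the saddle point, 66 the one in C10-C6's place, and in 34 the two are level or no call can be made; for this step no call can be made. Within 9 points of the median of this step's class: there lie eight of ten or more of its steps, and so much a next step of the class has to allow for; less far the more downhill that next step is. At the more reliable ωB97M-V/def2-TZVP the median reaction energy for the azide-tetrazole ring closure would be about -5 kcal/mol in place of +0.9 kcal/mol, so over half of the steps counted for it are downhill, not uphill.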